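`C1CC[CH:2]=[N+:5]([O-:7])C1.C/[CH:4]=[CH:1]\OC(F)(F)F`

How do I read what happens in this reaction from the two structures alone?

Five atoms make up the ring in which the bonds change, C2, N5, O7, C4 and C1, and you can pick them out of the reaction as drawn: `C1CC[CH:2]=[N+:5]([O-:7])C1.C/[CH:4]=[CH:1]\OC(F)(F)F>>C[C@@H:4]1[O:7][N:5]2CCCC[C@@H:2]2[C@@H:1]1OC(F)(F)F`. Go round them patiently, one at a time. The molecule on the left has a six-membered ring. C2 sits in that ring, double-bonded to N5, and N5 carries the positive charge and also O7, which carries the negative one. The other partner is an alkene: C1 and C4 share the double bond, C4 bears a methyl group, and C1 bears the oxygen of a trifluoromethoxy group.

As drawn, from left to right, this step is a 1,3-dipolar cycloaddition of a nitrone to an alkene.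

Now compare the two sides of the arrow. On the right, C2 is bonded to C1 and O7 is bonded to C4, so two bonds form and the five atoms close into a new ring. C2-N5 drops to a single bond, and C1-C4 drops to a single bond. The product's two rings share the bond C2-N5. The transition state has the endo shape, with the methyl group as the reference.

That much you can read from the drawing; for the path itself we turn to the calculation. For all that comes now, the level is B3LYP-D3(BJ)/def2-SVP in the gas phase, the energies are given in electronic energy and a barrier is counted from the complex of the two partners, unless something else is named. Also, by bond order is meant the Wiberg bond order in the IAO basis, by charge the IAO charge. Along the path the bonds change in one stage.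

Keep your eye on two pairs of atoms, C2 with C1 and O7 with C4. 3% into the stretch of the path in which the bonds change, the electronic energy at B3LYP-D3(BJ)/def2-SVP in the gas phase stands at 6.2 kcal/mol above the complex of the two partners; C2-C1 is 2.66 Å long (bond order 0.05), O7-C4 is 2.53 Å long (0.07).

Where does the transition state lie? The transition state is reached at 52% of the stretch of the path in which the bonds change.

How far have the two forming bonds come there? At the transition state the two forming bonds stand, on average, at 42% of their change in bond order; under 40% counts as early and over 60% as late, so it is central; the per cent of the stretch measures something else, the place on the way.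

How high does the transition state stand? The calculation gives a 17.3 kcal/mol barrier in electronic energy above the complex of the two partners at B3LYP-D3(BJ)/def2-SVP in the gas phase. Beside it stands a 19.9 kcal/mol barrier in electronic energy above the complex of the two partners at ωB97M-V/def2-TZVP//B3LYP-D3(BJ)/def2-SVP in the gas phase.

Now look once more at the pairs C2 with C1 and O7 with C4. 52% into the stretch of the path in which the bonds change, the electronic energy at B3LYP-D3(BJ)/def2-SVP in the gas phase stands at 17.3 kcal/mol above the complex of the two partners; C2-C1 is 2.12 Å long (bond order 0.42), O7-C4 is 2.04 Å long (0.39).

The point at 52% of that stretch is not the path's end: its energy stands 35.1 kcal/mol above the minimum at the product end of the path. Over the whole path the calculation arrives at a reaction energy that comes to -17.8 kcal/mol in electronic energy between the minima at the two ends of the path at B3LYP-D3(BJ)/def2-SVP in the gas phase.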